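The hydroxymethyl member: `C[C@@H]1[C@@H](CO)[C@H:2]2[CH:3]=[CH:5][C@@H:1]1[N:9]=[N:7]2>>C[C@@H]1[C@@H](CO)[CH:2]=[CH:3][CH:5]=[CH:1]1.[N:9]#[N:7]`

The methyl member: `C[C@@H]1[C@@H](C)[C@H:2]2[CH:3]=[CH:5][C@@H:1]1[N:9]=[N:7]2>>C[C@@H]1[C@@H](C)[CH:2]=[CH:3][CH:5]=[CH:1]1.[N:9]#[N:7]`

Each of the two reactions drawn here, read from left to right, is a retro-Diels-Alder loss of dinitrogen from the bridged adduct of an azine and an alkene or allene.

One group is swapped and that is the whole change: the hydroxymethyl member carries a hydroxymethyl group where the methyl member carries a methyl group. Everything else in the two drawings is the same, so these notes cover both at once. Each reactant is bicyclic, with bridgeheads C1 and C2 joined by three two-atom bridges. The bridge through C3 and C5 is a carbon-carbon double bond, the bridge through N9 and N7 is a nitrogen-nitrogen double bond, and the third bridge is two saturated, unlabelled carbons. Any two bridges make a six-membered ring. The saturated carbon bonded to C1 bears a methyl group in both members. The saturated carbon bonded to C2 bears the swapped group, which puts that group's ring carbon next to C2, an atom that loses a bond, and the group itself on no reacting atom. Two bonds break, C1-N9 and N7-C2. N9-N7 rises to a triple bond, C3-C5 drops to a single bond, and C1-C5 and C2-C3 each rise to a double bond. The products are a cyclohexadiene that still carries both substituents on its saturated carbons, and dinitrogen, made of N9 and N7.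

One set of geometries, from B3LYP-D3(BJ)/def2-SVP, serves both kinds of energy, and the harmonic frequencies come from there too; the barriers are given at B3LYP-D3(BJ)/def2-SVP, in the gas phase, all of them; two barriers that lie 1.0 kcal/mol or less apart count as too close to call; the two barriers have the same kind of zero: the reactant at its lowest located minimum; zero-point-corrected means that the zero-point energy of the harmonic vibrations is added to the electronic energy.

The barriers in electronic energy are 8.0 kcal/mol for the hydroxymethyl member and 6.8 kcal/mol for the methyl member; the methyl member's is the lower by 1.2 kcal/mol.

The hydroxymethyl member's barrier stands at 6.1 kcal/mol and the methyl member's at 5.0 kcal/mol in the zero-point-corrected energy: the two lie 1.1 kcal/mol apart, and the methyl member has the lower barrier.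

The change from electronic energy to the zero-point-corrected energy moves the hydroxymethyl member's barrier by -1.9 kcal/mol and the methyl member's by -1.8 kcal/mol; taken as the methyl member's barrier less the hydroxymethyl member's, the gap is -1.2 kcal/mol in electronic energy and -1.1 kcal/mol in the zero-point-corrected energy, a move of 0.1 kcal/mol.

Across 416 counted pairs of 385 reactions in this class, the same change of the kind of energy moves a barrier by 1.9 kcal/mol in the median and a pair's gap by 0.1 kcal/mol, sizes without sign; eight of ten gaps move by 0.1 kcal/mol or less; the order that is called in electronic energy, in 71 pairs, stands in the zero-point-corrected energy in 59, is turned round in none and is too close to call in 12; the class's count takes in this pair too.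

When a further pair of the class is taken up, carry the gap over from electronic energy to the zero-point-corrected energy unchanged and allow 0.1 kcal/mol, which covers eight cases of ten; against a gap's 0.1 kcal/mol, a barrier's own median move is 1.9 kcal/mol: twice as much or more; these numbers are on the change of the kind of energy alone, not on how true the harmonic treatment is.

Worked on this pair: a move of 0.1 kcal/mol, within the allowance of 0.1 kcal/mol; the order of the two holds, with the methyl member the lower in electronic energy as in the zero-point-corrected energy.

How often such an estimate holds was counted on some computed cases of the class; for further cases it may hold less often.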